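`C[C@@H:1]1[C:8](=O)[O:9][CH2:5][CH:7]=[C:3]1c1ccccc1`

Two bonds have to be broken, C1-C8 and C5-O9, and no bond has to be made between atoms that are still apart: `C[C@@H:1]1[C:8](=O)[O:9][CH2:5][CH:7]=[C:3]1c1ccccc1>>C/[CH:1]=[C:3](/c1ccccc1)[CH:7]=[CH2:5].O=[C:8]=[O:9]`. As drawn, from left to right, this step is a retro-hetero-Diels-Alder loss of carbon dioxide from a 3,6-dihydro-2-pyranone to a diene.

The reactant, `C[C@@H:1]1[C:8](=O)[O:9][CH2:5][CH:7]=[C:3]1c1ccccc1`, holds a six-membered ring of five carbons and one oxygen. Read round that ring, C1 carries a methyl group and one hydrogen, is the stereocentre of the molecule, and is bonded to both C8 and C3. C8 is the carbonyl carbon, with its carbonyl oxygen outside the ring, and it has a single bond to the ring oxygen O9; these atoms make up the ester group. O9 is joined to the methylene carbon C5, and C5 is joined to C7, which bears one hydrogen. C7 has a double bond to C3, and C3 carries the phenyl group, which closes the ring through its bond to C1.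

The two bonds to be broken are the two links between the ester group and the rest of the ring: C1-C8 on the carbonyl side and C5-O9 on the ring oxygen side. With both gone, C8, O9 and the carbonyl oxygen leave as carbon dioxide, `O=[C:8]=[O:9]`, in which O9-C8 rises to a double bond. The other product is the open-chain diene `[CH2:5]=[CH:7]/[C:3](=[CH:1]\C)c1ccccc1`, in which C1-C3 and C7-C5 have each risen to a double bond and C3-C7 has dropped to a single bond. No hydrogen changes its carbon: C1 now bears the methyl group and one hydrogen on a double bond and is no longer a stereocentre, and C5 is a terminal methylene. Across C1-C3, as drawn, the methyl and phenyl groups stand on opposite sides.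

Counted from the reactant at its lowest located minimum; in this class one molecule passes through the saddle point; all at B3LYP-D3(BJ)/def2-SVP, geometries and harmonic frequencies too, as an ideal gas at 298.15 K and 1 atm. The Gibbs free energy of activation is the electronic barrier plus the changes in zero-point energy and thermal enthalpy, plus the entropy term, which is minus the temperature times the change in entropy. In electronic energy 42.0 kcal/mol, in free energy 40.3 kcal/mol: this reaction's correction comes to -1.7 kcal/mol. In the 491 reactions counted for this class the median correction is -2.2 kcal/mol, four in five from -2.9 kcal/mol to -1.4 kcal/mol; here it lies inside that range. Among these reactions a correction of -2.2 kcal/mol brought the electronic barrier to the one in free energy, within a margin of 0.8 kcal/mol, in at least four cases in five. Here: 42.0 kcal/mol less 2.2 kcal/mol leaves 39.8 kcal/mol, against 40.3 kcal/mol computed: 0.5 kcal/mol apart, inside the margin.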